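What do the drawn structures show before any energy is asked for? In the reactant `Cc1ccc([C:3](=[CH2:4])/[CH:7]=[CH:5]\[CH3:8])cc1`, C3 carries the para-methylphenyl ring and the methylene carbon C4. C3 is also joined to C7, C7 to C5, and C5 bears the methyl carbon C8 with its hydrogen H8. In the product `Cc1ccc(/[C:3]([CH3:4])=[CH:7]/[CH:5]=[CH2:8])cc1`, the former H8 sits on C4. The bond H8-C8 breaks and H8-C4 forms. C3-C4 drops to a single bond and C7-C3 rises to a double bond. C5-C7 drops to a single bond and C8-C5 rises to a double bond.

How high should such a step lie? The forecaster pictured a cyclic hydrogen shift in a single event with no build-up of charge. It reasoned that the cost would come from bending the diene into a compact shape and from stretching the old bond to hydrogen while the new one is incomplete. The aryl group was expected to ease the climb somewhat by delocalising the reorganising pi system. For the reaction energy, the forecaster argued that the product should be the more stable side, since its internal double bond carries more substituents and the cis arrangement of the methyl group would be relieved.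

What must be fixed before a number means anything? Here barriers are counted from the minimum at the reactant end of the path; unless something else is named they are given in electronic energy, in the gas phase, at ωB97M-V/def2-TZVP//B3LYP-D3(BJ)/def2-SVP. The calculation finds a barrier in electronic energy above the minimum at the reactant end of the path at ωB97M-V/def2-TZVP//B3LYP-D3(BJ)/def2-SVP in the gas phase that comes to 36.8 kcal/mol. On the height of the climb, the blind forecast of 34.0 kcal/mol for the barrier in electronic energy above the minimum at the reactant end of the path at ωB97M-V/def2-TZVP//B3LYP-D3(BJ)/def2-SVP in the gas phase was 2.8 kcal/mol too low. Between the two ends lies a reaction energy in electronic energy between the minima at the two ends of the path at ωB97M-V/def2-TZVP//B3LYP-D3(BJ)/def2-SVP in the gas phase that comes to 1.0 kcal/mol. The blind forecast of -3.0 kcal/mol for the reaction energy in electronic energy between the minima at the two ends of the path at ωB97M-V/def2-TZVP//B3LYP-D3(BJ)/def2-SVP in the gas phase was 4.0 kcal/mol too low.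

What does the same saddle point give elsewhere? With the geometries untouched, keeping the structures of the saddle point and of the minima on both sides as B3LYP-D3(BJ)/def2-SVP gave them, the barrier in electronic energy above the minimum at the reactant end of the path in the gas phase is 32.1 kcal/mol at B3LYP-D3(BJ)/def2-SVP, 31.3 kcal/mol at PBE0-D3(BJ)/def2-TZVP, 36.1 kcal/mol at ωB97X-D/6-311+G(d,p), 34.9 kcal/mol at ωB97X-D/def2-SVP and 36.8 kcal/mol at ωB97M-V/def2-TZVP. Each step away from the geometry's own level can be taken singly. To begin, in electronic energy in the gas phase, the change from B3LYP-D3(BJ)/def2-SVP to PBE0-D3(BJ)/def2-TZVP//B3LYP-D3(BJ)/def2-SVP moves the barrier, counted from the minimum at the reactant end of the path, by 0.8 kcal/mol, which counts as about the same. Next, in electronic energy in the gas phase, the change from B3LYP-D3(BJ)/def2-SVP to ωB97X-D/def2-SVP//B3LYP-D3(BJ)/def2-SVP raises the barrier, counted from the minimum at the reactant end of the path, by 2.8 kcal/mol. Finally, in electronic energy in the gas phase, the change from B3LYP-D3(BJ)/def2-SVP to ωB97X-D/6-311+G(d,p)//B3LYP-D3(BJ)/def2-SVP raises the barrier, counted from the minimum at the reactant end of the path, by 4.0 kcal/mol.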